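Let us start with what stands on the board. In `FC(F)(F)c1ccc([N:5]=[N+:2]=[N-:8])cc1` the azide nitrogen N5 is bonded to the aryl ring, which carries a trifluoromethyl group opposite to it, while N8 is the free end of the azide and N2 sits between them. In `N#C[CH:6]=[CH2:3]` the cyano group sits on C6, and C3 is a plain methylene end. Two bonds form: N5-C6 is a new bond, and N8-C3 is a new bond. The product `N#C[C@H]1CN=NN1c1ccc(C(F)(F)F)cc1` is a ring of five atoms with the cyano group next to the arylated nitrogen.

What would we say without a computer? The forecaster reasoned that the trifluoromethyl group should weaken the azide as a nucleophile toward an alkene that a cyano group has already depleted. It expected this mismatch to make the step somewhat harder than with a richer aryl group, and it expected a further cost from the aryl ring giving up part of its conjugation with the nitrogen. For the reaction energy the forecaster reasoned that two pi bonds would be traded for two sigma bonds, and that the release should be tempered by the conjugation given up and by the small ring.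

Now we need a convention: energies are given in electronic energy at ωB97M-V/def2-TZVP//B3LYP-D3(BJ)/def2-SVP in the gas phase, unless something else is named, and a barrier is counted from the separated molecules. For this saddle point we obtain a 19.4 kcal/mol barrier in electronic energy above the separated molecules at ωB97M-V/def2-TZVP//B3LYP-D3(BJ)/def2-SVP in the gas phase. On the barrier, the blind forecast of 20.0 kcal/mol for the barrier in electronic energy above the separated molecules at ωB97M-V/def2-TZVP//B3LYP-D3(BJ)/def2-SVP in the gas phase lies 0.6 kcal/mol over the calculated value and counts as a hit. The blind forecast of -30.0 kcal/mol for the reaction energy in electronic energy between the separate, relaxed molecules of the two sides at ωB97M-V/def2-TZVP//B3LYP-D3(BJ)/def2-SVP in the gas phase lies 4.5 kcal/mol under the calculated value.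

That barrier is one number among several for the same saddle point, and we walk through the kinds of energy. Zero-point energy is the vibrational energy that a molecule keeps even in its lowest vibrational state. As the next kind, going from electronic energy to electronic energy with zero-point energy at B3LYP-D3(BJ)/def2-SVP in the gas phase raises the barrier, counted from the separated molecules, by 1.2 kcal/mol. One kind further, going from electronic energy to enthalpy at B3LYP-D3(BJ)/def2-SVP in the gas phase moves the barrier, counted from the separated molecules, by 0.5 kcal/mol, which counts as about the same. With the harmonic free energy, going from electronic energy to free energy (harmonic, 1 atm) at B3LYP-D3(BJ)/def2-SVP in the gas phase raises the barrier, counted from the separated molecules, by 13.5 kcal/mol. Treating the low modes differently, we arrive at a 33.9 kcal/mol barrier in free energy (low modes after Grimme, 1 atm) above the separated molecules at ωB97M-V/def2-TZVP//B3LYP-D3(BJ)/def2-SVP in the gas phase. Changing the standard state as well leaves us with a 32.0 kcal/mol barrier in free energy (low modes after Grimme, 1 M) above the separated molecules at ωB97M-V/def2-TZVP//B3LYP-D3(BJ)/def2-SVP in the gas phase.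

The other question is where we start counting. The two partners form a complex, and from there the calculation finds a 23.4 kcal/mol barrier in electronic energy above the complex of the two partners at ωB97M-V/def2-TZVP//B3LYP-D3(BJ)/def2-SVP in the gas phase. At the level of the geometries, counted from the complex of the two partners the barrier in electronic energy at B3LYP-D3(BJ)/def2-SVP in the gas phase is 5.4 kcal/mol higher than counted from the separated molecules. One caution: in a basis of this size each partner borrows the other's basis functions once the two are close, which lowers the complex and the transition state by a few kcal/mol against the separated molecules (basis-set superposition).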